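`C=[C:5](/[N:7]=[N:9]/C)[C:4](C)=O`

Two bonds carry this step: C4-N7 forms and C4-C5 breaks. In the starting material `C=[C:5](/[N:7]=[N:9]/C)[C:4](C)=O`, C4 is the carbonyl carbon of the acetyl group and is attached to C5, the inner carbon of the terminal alkene. C5 also holds N7, which is doubly bonded to N9, and N9 bears a methyl group. The acetyl group therefore moves from C5 to the neighbouring atom N7. The product `C=[C-:5]/[N+:7](=[N:9]/C)[C:4](C)=O` is drawn with a formal negative charge on C5 and a formal positive charge on N7, while the starting material is drawn with no formal charges at all. At the saddle point the reacting atoms C4, C5 and N7 form a ring of three atoms.

For a chemist planning around this compound, the practical questions are plain. How high is the climb for this acetyl shift? Where does the charged product lie against the starting material? And how much do those answers depend on the level chosen for the energy? The saddle point and the minima on both sides of it were optimised at B3LYP-D3(BJ)/def2-SVP, and every other level is a single point on those geometries.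

A word on conventions is needed now: energies are given in electronic energy at B3LYP-D3(BJ)/def2-SVP in the gas phase, unless something else is named, and a barrier is counted from the minimum at the reactant end of the path. For the climb, the calculation gives a 55.6 kcal/mol barrier in electronic energy above the minimum at the reactant end of the path at B3LYP-D3(BJ)/def2-SVP in the gas phase. For the product end, it gives a reaction energy of 45.8 kcal/mol in electronic energy between the minima at the two ends of the path at B3LYP-D3(BJ)/def2-SVP in the gas phase.

What happens to the climb when the dispersion correction is left off? The calculation then gives a 55.6 kcal/mol barrier in electronic energy above the minimum at the reactant end of the path at B3LYP/def2-SVP//B3LYP-D3(BJ)/def2-SVP in the gas phase. According to the calculation, going from B3LYP-D3(BJ)/def2-SVP to B3LYP/def2-SVP//B3LYP-D3(BJ)/def2-SVP, in electronic energy in the gas phase, moves the barrier, counted from the minimum at the reactant end of the path, by 0.0 kcal/mol, which counts as about the same. The product end comes out with a reaction energy of 46.4 kcal/mol in electronic energy between the minima at the two ends of the path at B3LYP/def2-SVP//B3LYP-D3(BJ)/def2-SVP in the gas phase.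

The remaining level differs in two respects from the geometry's own. Here the calculation gives a 60.0 kcal/mol barrier in electronic energy above the minimum at the reactant end of the path at M06-2X/def2-TZVP//B3LYP-D3(BJ)/def2-SVP in the gas phase. For the product end it gives a reaction energy of 51.4 kcal/mol in electronic energy between the minima at the two ends of the path at M06-2X/def2-TZVP//B3LYP-D3(BJ)/def2-SVP in the gas phase. Set against the geometry's own level, going from B3LYP-D3(BJ)/def2-SVP to M06-2X/def2-TZVP//B3LYP-D3(BJ)/def2-SVP, in electronic energy in the gas phase, raises the barrier, counted from the minimum at the reactant end of the path, by 4.4 kcal/mol.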